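Let us start at the reactant end of the path, with the two molecules exactly as drawn, and you can read the whole step here: `CC(C)[C:8]#[N+:9][O-:4].[CH:2]#[CH:5]>>CC(C)[c:8]1[n:9][o:4][cH:5][cH:2]1`. The step drawn here, read from left to right, is a 1,3-dipolar cycloaddition of a nitrile oxide to an alkyne. Take the left side in turn. In the nitrile oxide, C8 carries the isopropyl group and is joined by a triple bond to N9. N9 bears a positive formal charge and holds O4, which bears a negative one. The other partner is the plain alkyne, with C2 and C5 joined by a triple bond and one hydrogen on each carbon.

Now the right side. You see a ring of five atoms, and you can walk round it: C8, N9, O4, C5, C2, and back to C8. The isopropyl group is still on C8, and C5 and C2 still carry their hydrogens. Compare the two sides and you can read off what the step must do. Two bonds form, C8-C2 and O4-C5, and each of them joins one partner to the other. Those two new bonds close the ring. C8-N9 and C2-C5, drawn as triple bonds on the left, both stand inside that ring on the right, and so does N9-O4. Keep your eye on C8-C2 and O4-C5 from here on.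

We need two conventions for the walk along the path. The setting, unless another is named: electronic energy, B3LYP-D3(BJ)/def2-SVP, the gas phase, with a barrier measured from the complex of the two partners. By bond order is meant the Wiberg bond order in the IAO basis. The path has a single stage.

Where does the transition state lie? The transition state comes at 24% of the stretch of the path in which the bonds change. Judged by how far the bond changes have come at the transition state, 19% on average (under 40% early, over 60% late), the transition state is early; the per cent of the stretch says where it lies on the way, which is another measure. How high is the barrier? The calculation gives a 15.4 kcal/mol barrier in electronic energy above the complex of the two partners at B3LYP-D3(BJ)/def2-SVP in the gas phase. Right beside it stands an 18.3 kcal/mol barrier in electronic energy above the complex of the two partners at ωB97M-V/def2-TZVP//B3LYP-D3(BJ)/def2-SVP in the gas phase.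

What separates C8 from C2, and O4 from C5, in this region of the path? 25% of the way along the stretch of the path in which the bonds change, the electronic energy at B3LYP-D3(BJ)/def2-SVP in the gas phase lies 15.4 kcal/mol above the complex of the two partners; C8-C2 measures 2.19 Å (bond order 0.29), O4-C5 measures 2.36 Å (0.21).

Now go on along the path. How long are C8-C2 and O4-C5 towards the close of the stretch? 99% of the way along that stretch, the energy lies at -70.7 kcal/mol; C8-C2 measures 1.47 Å (bond order 1.19), O4-C5 measures 1.45 Å (1.08). From the point at 99% of that stretch the energy has 6.3 kcal/mol yet to fall to the minimum at the product end of the path. The whole step comes with a -77.0 kcal/mol reaction energy in electronic energy between the minima at the two ends of the path at B3LYP-D3(BJ)/def2-SVP in the gas phase.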